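In `C1CC[C:8]([CH3:5])([O:4][CH:7]=[O:9])C1>>C1CC[C:8](=[CH2:5])C1.[O:4]=[CH:7][OH:9]`, which bonds have to be made and broken? H5-O9 has to be made, while H5-C5 and C8-O4 have to be broken. The step drawn here, read from left to right, is an ester pyrolysis (syn elimination of an acid from a carboxylic or carbonic ester).

What are you looking at on the left? `[CH3:5][C:8]1([O:4][CH:7]=[O:9])CCCC1` is a formate ester built on a cyclopentane ring, a ring of five carbons. C8 is one of those five carbons. Besides its two ring neighbours, C8 holds the methyl carbon C5 and the ester oxygen O4, and it carries no hydrogen of its own. None of the other ring atoms has a bond that changes in this step.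

Where does the moving hydrogen come from? It comes from C5, which bears three hydrogens, and H5 is one of them. And where does it go? It goes to O9, the doubly bonded oxygen of the ester group. O9 stands on C7, which also bears a hydrogen of its own and the single bond to O4. Walk along the chain from C5 and you pass C8, O4, C7 and O9. With H5 included, the reacting atoms form a ring of six atoms at the saddle point.

Now, what is new on the right? There are two molecules. C5-C8 rises to a double bond in `[CH2:5]=[C:8]1CCCC1`, methylenecyclopentane, and C5 is now a methylene end on the ring. O4-C7 rises to a double bond and C7-O9 drops to a single bond in `[O:4]=[CH:7][OH:9]`, formic acid, where O9 bears the former H5.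

Barriers from the reactant at its lowest located minimum, in electronic energy, in the gas phase, on geometries optimised at B3LYP-D3(BJ)/def2-SVP. From B3LYP-D3(BJ)/def2-SVP to B3LYP-D3(BJ)/def2-TZVP this step's barrier goes from 39.9 kcal/mol to 38.3 kcal/mol: by -1.6 kcal/mol. That move has a median of -1.1 kcal/mol in its class (151 steps computed alike) and runs from -1.7 kcal/mol to 0.0 kcal/mol in eight of ten: this step lies inside that span. What to allow for on a next step of this class computed alike: 1.1 kcal/mol around the barrier at B3LYP-D3(BJ)/def2-SVP with the class's median added, as in eight of ten or more of these steps. This step's own sum, 38.8 kcal/mol, misses its barrier at B3LYP-D3(BJ)/def2-TZVP by 0.5 kcal/mol: within the allowance; without the median added the miss is 1.6 kcal/mol; this step is itself among the 151 steps counted.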